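`CC[CH:3]=[N+:2]=[N-:7].c1coc([C:5]#[CH:1])n1>>CC[C@@H:3]1[N:2]=[N:7][C:5](c2ncco2)=[CH:1]1`

`COC(=O)[CH:3]=[N+:2]=[N-:7].c1coc([C:5]#[CH:1])n1>>COC(=O)[C@H:3]1[N:2]=[N:7][C:5](c2ncco2)=[CH:1]1`

The pair shown is made of two reactions of a single class: from left to right as drawn, a 1,3-dipolar cycloaddition of a diazo compound to an alkyne each time.

The single change between the two structures is the group on C3: the ethyl member carries an ethyl group there, and the methoxycarbonyl member carries a methoxycarbonyl group, attached through its carbonyl carbon. The left-hand side of each reaction holds two molecules. One is the diazo compound, a chain of C3, N2 and N7 with double bonds C3-N2 and N2-N7, a formal positive charge on N2 and a formal negative charge on N7; C3 also bears one hydrogen. The other is an ethynyl oxazole, whose triple bond C1-C5 has a hydrogen on C1 and the oxazole ring on C5. The right-hand side of each reaction holds one neutral molecule, with a ring of five atoms: C3, N2, N7, C5 and C1. In both members, two new bonds stand on this side: C3-C1 forms and N7-C5 forms. C3-N2 drops to a single bond, and C1-C5 drops to a double bond. No pair of bonded atoms comes apart. The varied group sits directly on C3, an atom whose bonds change, on each side of each reaction.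

Either member's reaction energy is a difference between the separate, relaxed molecules of the two sides: right-hand side less left-hand side; neither the kind of energy nor the level changes: each number is an electronic reaction energy at B3LYP-D3(BJ)/def2-SVP; which member has the lower, that is the more negative, reaction energy is said only for differences above 1.0 kcal/mol; the same structures, those optimised in the gas phase, are used in both media.

For the reaction energy in the gas phase the calculation returns -59.2 kcal/mol for the ethyl member and -47.4 kcal/mol for the methoxycarbonyl member, so that the ethyl member lies 11.8 kcal/mol lower.

The ethyl member's reaction energy in a conductor-like polarizable continuum model of acetonitrile amounts to -60.0 kcal/mol, the methoxycarbonyl member's to -47.7 kcal/mol; the two differ by 12.3 kcal/mol, with the ethyl member the lower.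

The difference, the methoxycarbonyl member's reaction energy less the ethyl member's, is itself a reaction energy: that of a formal exchange, the methoxycarbonyl member's reaction run forwards and the ethyl member's run backwards.

The shifts from the gas phase to the conductor-like model of acetonitrile are -0.8 kcal/mol (the ethyl member) and -0.3 kcal/mol (the methoxycarbonyl member); with its sign, the difference is +11.8 kcal/mol before and +12.3 kcal/mol after the change, 0.5 kcal/mol apart.

For 329 pairs from 315 reactions of the class, 0.6 kcal/mol is the median size of a difference's change, 1.0 kcal/mol that of a reaction energy's shift; in eight pairs out of ten the change is 1.6 kcal/mol or less; a lower member can be named in the gas phase in 261 pairs: in the conductor-like model of acetonitrile the same member is lower in 227, the other in none, and the call is too close in 34; this pair is part of that count.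

Given a further pair from this class, the difference in the gas phase serves as the estimate in the conductor-like model of acetonitrile, to within 1.6 kcal/mol eight times out of ten; of the 261 ranked pairs the ranking survives in 227; single reaction energies are shifted more, but less than twice as much: 1.0 kcal/mol against 0.6 kcal/mol in the median; what is measured is the change of medium, not the error of the continuum model.

In this pair the difference changes by 0.5 kcal/mol, within the rule's 1.6 kcal/mol; in the gas phase as in the conductor-like model of acetonitrile, the lower reaction energy belongs to the ethyl member.

How often such an estimate holds was counted on some computed cases of the class; for further cases it may hold less often.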